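Let us begin with which groups sit on the reacting atoms in `FC(F)(F)/[CH:4]=[CH:9]/[CH:5]=[CH2:1].C=CC(=O)[CH:7]=[CH2:2]>>C=CC(=O)[C@H:7]1[CH2:1][CH:5]=[CH:9][C@@H:4](C(F)(F)F)[CH2:2]1`. The trifluoromethyl group stands on C4, at one end of the chain C4, C9, C5, C1, and the other end, C1, is a methylene end. In the other molecule the carbonyl group stands on C7, and C2 is the methylene end of that vinyl group. The vinyl group on the far side of the carbonyl carries no label, and it is still there in the product.

As drawn, from left to right, this step is a Diels-Alder reaction.

Reading the two sides, C1-C7 forms and C4-C2 forms. C5-C9 rises to a double bond, while C1-C5, C9-C4 and C7-C2 each drop to a single bond. The product's new ring has six carbons.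

The saddle point and the minima on both sides were optimised at B3LYP-D3(BJ)/def2-SVP in the gas phase, and every other level here is a single point on those geometries. The transition state is endo, with the carbonyl group s-cis to the reacting C7-C2 double bond, and at the saddle point the reacting atoms form a ring of six atoms. How high is the barrier? How far does the number differ from level to level? We need one convention for the energies on the board: unless something else is named, an energy here is an electronic energy at B3LYP-D3(BJ)/def2-SVP in the gas phase, and a barrier is counted from the separated molecules.

Let us take the shifts in turn. We begin with a change of basis set alone: going from B3LYP-D3(BJ)/def2-SVP to B3LYP-D3(BJ)/6-31G(d)//B3LYP-D3(BJ)/def2-SVP, in electronic energy in the gas phase, moves the barrier, counted from the separated molecules, by 0.2 kcal/mol, which counts as about the same. Now functional and basis set change in one move: going from B3LYP-D3(BJ)/def2-SVP to PBE0-D3(BJ)/def2-TZVP//B3LYP-D3(BJ)/def2-SVP, in electronic energy in the gas phase, raises the barrier, counted from the separated molecules, by 1.8 kcal/mol. Next we change the functional and keep the basis set: going from B3LYP-D3(BJ)/def2-SVP to ωB97X-D/def2-SVP//B3LYP-D3(BJ)/def2-SVP, in electronic energy in the gas phase, raises the barrier, counted from the separated molecules, by 4.2 kcal/mol. With that functional we take another basis set: going from B3LYP-D3(BJ)/def2-SVP to ωB97X-D/6-311+G(d,p)//B3LYP-D3(BJ)/def2-SVP, in electronic energy in the gas phase, raises the barrier, counted from the separated molecules, by 6.9 kcal/mol. One more basis set completes the series: going from B3LYP-D3(BJ)/def2-SVP to ωB97X-D/def2-TZVP//B3LYP-D3(BJ)/def2-SVP, in electronic energy in the gas phase, raises the barrier, counted from the separated molecules, by 8.4 kcal/mol.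

Now the barriers themselves, in that order. Our starting point is a barrier in electronic energy above the separated molecules at B3LYP-D3(BJ)/def2-SVP in the gas phase that comes to 7.7 kcal/mol. For the change of basis set, the calculation gives a barrier in electronic energy above the separated molecules at B3LYP-D3(BJ)/6-31G(d)//B3LYP-D3(BJ)/def2-SVP in the gas phase that comes to 7.5 kcal/mol. Then comes a barrier in electronic energy above the separated molecules at PBE0-D3(BJ)/def2-TZVP//B3LYP-D3(BJ)/def2-SVP in the gas phase that comes to 9.5 kcal/mol. The series goes on with a barrier in electronic energy above the separated molecules at ωB97X-D/def2-SVP//B3LYP-D3(BJ)/def2-SVP in the gas phase that comes to 11.9 kcal/mol. Next stands a barrier in electronic energy above the separated molecules at ωB97X-D/6-311+G(d,p)//B3LYP-D3(BJ)/def2-SVP in the gas phase that comes to 14.6 kcal/mol. The series closes with a barrier in electronic energy above the separated molecules at ωB97X-D/def2-TZVP//B3LYP-D3(BJ)/def2-SVP in the gas phase that comes to 16.1 kcal/mol.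

What separates the two sides of the step? We take the levels once more in that order. Our starting point here is a reaction energy in electronic energy between the separate, relaxed molecules of the two sides at B3LYP-D3(BJ)/def2-SVP in the gas phase that comes to -47.3 kcal/mol. For the change of basis set, the step has a reaction energy in electronic energy between the separate, relaxed molecules of the two sides at B3LYP-D3(BJ)/6-31G(d)//B3LYP-D3(BJ)/def2-SVP in the gas phase that comes to -46.8 kcal/mol. Then comes a reaction energy in electronic energy between the separate, relaxed molecules of the two sides at PBE0-D3(BJ)/def2-TZVP//B3LYP-D3(BJ)/def2-SVP in the gas phase that comes to -51.1 kcal/mol. The series goes on with a reaction energy in electronic energy between the separate, relaxed molecules of the two sides at ωB97X-D/def2-SVP//B3LYP-D3(BJ)/def2-SVP in the gas phase that comes to -55.5 kcal/mol. Next stands a reaction energy in electronic energy between the separate, relaxed molecules of the two sides at ωB97X-D/6-311+G(d,p)//B3LYP-D3(BJ)/def2-SVP in the gas phase that comes to -49.6 kcal/mol. The series closes with a reaction energy in electronic energy between the separate, relaxed molecules of the two sides at ωB97X-D/def2-TZVP//B3LYP-D3(BJ)/def2-SVP in the gas phase that comes to -47.9 kcal/mol.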